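As drawn, `CC[B@H-:3](C)[N+:2](C)=[CH2:7]>>CC[B:3](C)[N:2](C)[CH3:7]`, B3 carries an ethyl group, a methyl group and the hydrogen H3 and bears a formal negative charge, while N2 carries a methyl group, bears a formal positive charge and is double-bonded to the methylene end C7. As drawn, from left to right, this step is a hydride shift from boron to carbon in the Lewis adduct of a borane and an imine. The step starts from the Lewis adduct of the borane and the imine, and the B-N bond stays; the saddle point and the path are computed here for that adduct alone, in the gas phase. B3 and C7 are both bonded to N2, so H3 moves between two neighbours of one nitrogen. The H3-C7 bond forms and the B3-H3 bond breaks; in the drawn product C7-N2 drops to a single bond, and N2 stays bonded to B3. What do the two reacting bonds measure at the saddle point, how far has each changed there, what happens to the charge on the moving hydrogen, and how high is the climb?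

The optimised saddle point has H3-C7 at 1.89 Å and B3-H3 at 1.27 Å at the transition state. At the two ends of the path stand B3-H3 measuring 1.23 Å at the reactant end of the path and H3-C7 measuring 1.09 Å at the product end of the path. How far has each bond come? The bond orders are of Wiberg's kind, in the IAO basis and the charges are IAO charges, at B3LYP-D3(BJ)/def2-SVP. H3-C7 has made 12% of its change in bond order at the transition state, and B3-H3 has made 21% of its change in bond order. On average the two forming and breaking bonds stand at 17% of their change in bond order, and the saddle point is early. What of the two bonds around N2, which are not the ones drawn as forming or breaking? There the calculation finds a bond order of 1.51 for C7-N2 at the transition state and a bond order of 0.60 for B3-N2.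

What charge does H3 carry on its way? The path runs from H3 with a charge of -0.07 e at the reactant end of the path to H3 with a charge of -0.01 e at the transition state. At the receiving atom, the path runs from C7 with a charge of -0.07 e at the reactant end of the path to C7 with a charge of -0.01 e at the transition state. Which motion carries the system across the saddle point? The computed mode has a single imaginary frequency of 362i cm-1, and H3-C7 makes up 98% of the stretching of the two forming and breaking bonds in the imaginary mode. The path has a single stage.

The energies come next. Here the level is ωB97M-V/def2-TZVP//B3LYP-D3(BJ)/def2-SVP in the gas phase, energies are told in electronic energy with zero-point energy and a barrier is measured from the reactant at its lowest located minimum, save where something else is named. The calculation gives a barrier of 27.4 kcal/mol above the reactant at its lowest located minimum, in electronic energy with zero-point energy at ωB97M-V/def2-TZVP//B3LYP-D3(BJ)/def2-SVP in the gas phase. For the end of the step, at the product `CCB(C)N(C)C`, the computed figure is a -32.2 kcal/mol reaction energy between the reactant and the product, each at its lowest located minimum, in electronic energy with zero-point energy at ωB97M-V/def2-TZVP//B3LYP-D3(BJ)/def2-SVP in the gas phase.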